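Let us begin with what stands on the board. We have `COC[C:8](COC)=[C:4]=O`. C8 bears two methoxymethyl groups and is joined by a double bond to C4, and C4 bears the oxygen. Beside it we draw `C[C:2]#[CH:6]`. C2 bears a methyl group, C6 bears a hydrogen, and a triple bond joins the two. Each end of that triple bond has to find a partner on the other molecule, and there are two ways to pair them.

In one pairing, the unsubstituted carbon C6 goes to the carbonyl carbon C4 and C2 goes to C8: `COC[C:8](COC)=[C:4]=O.C[C:2]#[CH:6]>>COC[C:8]1(COC)[C:4](=O)[CH:6]=[C:2]1C`. Here C8-C2 and C4-C6 form. That product, `COCC1(COC)C(=O)C=C1C`, is a four-membered ring. Its methyl group sits on the ring carbon joined to the carbon with the two methoxymethyl arms.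

In the other pairing, the substituted carbon C2 goes to C4 and C6 goes to C8: `COC[C:8](COC)=[C:4]=O.C[C:2]#[CH:6]>>COC[C:8]1(COC)[C:4](=O)[C:2](C)=[CH:6]1`. Here C8-C6 and C4-C2 form. That product, `COC[C:8]1(COC)[CH:6]=[C:2](C)[C:4]1=O`, is a four-membered ring as well. Its methyl group sits on the ring carbon joined to the carbonyl carbon. On both paths C8-C4 drops to a single bond and C2-C6 drops to a double bond. Only the placing of the methyl group tells the two products apart.

What might one read into these drawings? The forecaster reasoned that the electrons of the triple bond would be delivered to C4 first. The forecaster thought that the bond to C8 would close later. The forecaster argued that C6 would carry the larger share of the attacking electrons. The forecaster also argued that C6 bonding to C4 would leave positive character on C2, where the methyl group could support it by donation. The reverse pairing would put that character on bare C6, with nothing to support it. The forecaster judged that bringing the methyl-bearing C2 toward the two arms on C8 would pull mildly the other way. That penalty should stay small against the electronic gain. The forecaster expected that the unsubstituted carbon to carbonyl carbon path would have the lower barrier, and it guessed a size for the gap.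

Energies are given in electronic energy at ωB97M-V/def2-TZVP//B3LYP-D3(BJ)/def2-SVP in the gas phase, unless something else is named, and a barrier is counted from the separated molecules. As to the order of the two barriers, the blind forecast that the unsubstituted carbon to carbonyl carbon path would have the lower barrier holds: the barrier in electronic energy above the separated molecules at ωB97M-V/def2-TZVP//B3LYP-D3(BJ)/def2-SVP in the gas phase on the substituted carbon to carbonyl carbon path, 32.3 kcal/mol, is higher than that on the unsubstituted carbon to carbonyl carbon path, 28.5 kcal/mol. Then the size of the gap. The blind forecast of 2.5 kcal/mol for the gap by which the unsubstituted carbon to carbonyl carbon path would lie below the other, both barriers taken in electronic energy above the separated molecules at ωB97M-V/def2-TZVP//B3LYP-D3(BJ)/def2-SVP in the gas phase, came out 1.3 kcal/mol too small, which counts as a hit.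

Now we walk each path to its saddle point. The bond orders are of Wiberg's kind, in the IAO basis, at B3LYP-D3(BJ)/def2-SVP. We start from the unsubstituted carbon at the carbonyl carbon. The optimised structure shows C8-C2 at 2.65 Å and C4-C6 at 1.60 Å at the transition state of the unsubstituted carbon to carbonyl carbon path, and at the transition state of the unsubstituted carbon to carbonyl carbon path, C8-C2 is less advanced than C4-C6. Turning to the other pairing, the calculation has C8-C6 at 2.55 Å and C4-C2 at 1.64 Å at the transition state of the substituted carbon to carbonyl carbon path, and C4-C2 is further along than C8-C6 at the transition state of the substituted carbon to carbonyl carbon path.

How far along the way do these two saddle points stand? The transition state is central in both paths. And how much of the bond making is done on each? The two paths are about the same in the mean share of their change in bond order that the two forming bonds have made and the synchronicity, all at the transition state.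

Now the two paths side by side. The unsubstituted carbon to carbonyl carbon path is favoured over the substituted carbon to carbonyl carbon path, of the paths computed, and the barrier in electronic energy above the separated molecules at ωB97M-V/def2-TZVP//B3LYP-D3(BJ)/def2-SVP in the gas phase of the substituted carbon to carbonyl carbon path lies 3.8 kcal/mol above that of the unsubstituted carbon to carbonyl carbon path.

We still have the products to compare. The reaction energy in electronic energy between the separate, relaxed molecules of the two sides at ωB97M-V/def2-TZVP//B3LYP-D3(BJ)/def2-SVP in the gas phase on the unsubstituted carbon to carbonyl carbon path, -42.8 kcal/mol, is lower than that on the substituted carbon to carbonyl carbon path, -40.6 kcal/mol.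

One more pair of barriers remains. The barrier in electronic energy above the separated molecules at B3LYP-D3(BJ)/def2-SVP in the gas phase on the substituted carbon to carbonyl carbon path, 25.9 kcal/mol, is higher than that on the unsubstituted carbon to carbonyl carbon path, 20.4 kcal/mol.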